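Which bonds change in the step `C[N-:3][N+:2]#[C:6]C(F)(F)F.N#CC[CH:1]=[CH2:5]>>C[N:3]1[N:2]=[C:6](C(F)(F)F)[CH2:5][C@H:1]1CC#N`, and where does its barrier stand between two kinds of calculation and among the steps of its class?

The step drawn here, read from left to right, is a 1,3-dipolar cycloaddition of a nitrile imine to an alkene.

Two bonds have to be made, C6-C5 and N3-C1, and two multiple bonds change order: C6-N2 drops to a double bond and C5-C1 drops to a single bond. No bond is broken outright, and every pair of atoms joined in the reactants stays joined in the product. The N3-N2 bond is drawn single on both sides of the arrow.

The nitrile imine `C[N-:3][N+:2]#[C:6]C(F)(F)F` brings a chain of three reacting atoms, N3, N2 and C6. N3 carries the negative formal charge and a methyl group. N2 carries the positive formal charge and has no substituent. C6 is triply bonded to N2 and bears a trifluoromethyl group.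

The alkene `[CH2:5]=[CH:1]CC#N` brings its two doubly bonded carbons. C5 is a methylene end with two hydrogens. C1 bears one hydrogen and a cyanomethyl group, a methylene carbon joined to a cyano group, and that cyano group takes part in none of the bonds that change. As drawn, C6 pairs with the methylene end C5, and N3 pairs with the substituted carbon C1.

New in the product `C[N:3]1[N:2]=[C:6](C(F)(F)F)[CH2:5][C@H:1]1CC#N` is a five-membered ring of N3, N2, C6, C5 and C1, which carries no formal charges. The C6-N2 double bond lies in this ring, C5 is a ring methylene, and C1 is a stereocentre, drawn as one configuration, that bears the cyanomethyl group.

Gas phase, electronic energies, barriers from the complex of the two partners; the geometries come from B3LYP-D3(BJ)/def2-SVP.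

Counted from the separated molecules this step's barrier at M06-2X/def2-TZVP is 6.9 kcal/mol: the two first bind to a complex 4.8 kcal/mol below them, and it is from that complex that the climb to the saddle point starts; so the barriers here count from it.

-0.9 kcal/mol: by so much this step's barrier moves from M06-2X/def2-TZVP, 11.7 kcal/mol, to ωB97M-V/def2-TZVP, 10.8 kcal/mol.

Among the 285 steps of its class computed alike the median move is -1.0 kcal/mol; between -1.4 kcal/mol and -0.5 kcal/mol lie eight of ten: this step lies inside that span.

A next step of this class computed alike: its barrier at M06-2X/def2-TZVP plus the class's median, give or take 0.5 kcal/mol, is what to expect at ωB97M-V/def2-TZVP: it held in eight of ten or more of these steps.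

This step's own sum, 10.7 kcal/mol, misses its barrier at ωB97M-V/def2-TZVP by 0.1 kcal/mol: within the allowance; without the median added the miss is 0.9 kcal/mol; this step is itself among the 285 steps counted.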